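What could the forecaster see? It saw the structures, the bonds that change, the level, the medium and the question. It saw no number of the calculation. I start where it started, with the drawn step.

`CC(C)/[C:6](C)=[S+:1]/[O-:3].FC(F)(F)[C:4]#[CH:7]>>CC(C)[C@@:6]1(C)[S:1][O:3][C:4](C(F)(F)F)=[CH:7]1`

As drawn, from left to right, this step is a 1,3-dipolar cycloaddition of a sulfine (a thiocarbonyl oxide) to an alkyne.

Partner A is `C/[C:6](=[S+:1]\[O-:3])C(C)C`, which bears S1, O3 and C6, and partner B is `[CH:7]#[C:4]C(F)(F)F`, which bears C4 and C7.

I read the drawing. C6 bears a methyl group and an isopropyl group. It is double-bonded to S1, and S1 carries O3. In the alkyne, C7 is the terminal carbon with its hydrogen, and C4 bears the trifluoromethyl group. Two bonds form, C6-C7 and O3-C4. A five-membered ring closes through C6, S1, O3, C4 and C7. C6-S1 drops to a single bond. C7-C4 goes from a triple bond to a double bond.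

Now I follow the forecaster's reasoning. The forecaster reasoned that C6 would carry much of the occupied frontier density of partner A. It thought C7 would be the more electrophilic end of partner B. It argued that the trifluoromethyl group would stabilise negative charge building on C4. C6-C7 should then be the shorter forming bond at the transition state. O3-C4 should stay the longer one. The forecaster assumed that the groups on C6 and the trifluoromethyl group would keep C6-C7 from getting very short. With both bonds still long, the transition state should be central on the path.

The barrier came next in its reasoning. The forecaster judged partner A a reactive dipole and partner B an activated alkyne. It expected the new five-membered ring to help. It argued that the loss of entropy would add to the free-energy cost. It thought the load on C6 and the weak overlap of the alkyne pi bond would add further. It inferred a figure for the barrier from these.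

Now I commit to the calculation, starting with geometry. The optimised saddle point has C6-C7 measuring 2.25 Å at the transition state. The forecast of 2.25 Å for C6-C7 came out exactly right, which counts as a hit. On the oxygen side, the same structure has O3-C4 measuring 2.12 Å. The forecast of 2.40 Å for O3-C4 came out 0.28 Å too long. The guess that C6-C7 would be the shorter forming bond does not hold: O3-C4 is the shorter one.

I want the finished bonds for scale. The computed product has C6-C7 measuring 1.51 Å at the product end of the path and O3-C4 measuring 1.35 Å.

How far have the bonds come? I need a measure for that. The bond orders are of Wiberg's kind, in the IAO basis, at B3LYP-D3(BJ)/def2-SVP. The saddle point carries a C6-C7 bond order of 0.32 at the transition state and an O3-C4 bond order of 0.29. The three bonds inside the partners stand at a C6-S1 bond order of 1.31, a C7-C4 bond order of 2.49 and an S1-O3 bond order of 1.15. I turn those figures into progress. C6-C7 has made 32% of its change in bond order. O3-C4 has made 27% of its change in bond order. The two forming bonds have made 29% of their change in bond order on average. The blind forecast that the transition state would be central does not hold: the transition state is early.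

Energies now. I fix the convention once. Energies are given in free energy (harmonic, 1 M) at ωB97M-V/def2-TZVP//B3LYP-D3(BJ)/def2-SVP in the gas phase, unless something else is named, and a barrier is counted from the complex of the two partners.

The orbitals come next. Partner A has the HOMO of partner A at -6.3 eV at B3LYP-D3(BJ)/def2-SVP and the LUMO of partner A at -1.7 eV at B3LYP-D3(BJ)/def2-SVP. Partner B has the HOMO of partner B at -8.9 eV at B3LYP-D3(BJ)/def2-SVP and the LUMO of partner B at -0.3 eV at B3LYP-D3(BJ)/def2-SVP. I pair them both ways. The gap from the HOMO of partner B to the LUMO of partner A at B3LYP-D3(BJ)/def2-SVP, 7.2 eV, is larger than the gap from the HOMO of partner A to the LUMO of partner B at B3LYP-D3(BJ)/def2-SVP, 6.0 eV.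

What does the saddle point cost each partner? I split the climb into its parts. The 15.9 kcal/mol of electronic energy to distort partner A, the 10.0 kcal/mol of electronic energy to distort partner B and the electronic interaction energy of -13.3 kcal/mol between them add up to the barrier of 12.6 kcal/mol in electronic energy above the separated molecules at B3LYP-D3(BJ)/def2-SVP in the gas phase.

Then the step as a whole. The calculation returns a reaction energy of -44.2 kcal/mol in free energy (harmonic, 1 M) between the minima at the two ends of the path at ωB97M-V/def2-TZVP//B3LYP-D3(BJ)/def2-SVP in the gas phase.

One number remains, the one I came for. The computed pass stands at a barrier of 27.3 kcal/mol in free energy (harmonic, 1 M) above the complex of the two partners at ωB97M-V/def2-TZVP//B3LYP-D3(BJ)/def2-SVP in the gas phase. The blind forecast of 23.0 kcal/mol for the barrier in free energy (harmonic, 1 M) above the complex of the two partners at ωB97M-V/def2-TZVP//B3LYP-D3(BJ)/def2-SVP in the gas phase came out 4.3 kcal/mol too low.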